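`c1ccc([C:6]2=[N:1][C@@H:4](c3ccccn3)[CH2:3]2)cc1`

Take a look at the drawing with me. The reactant holds a ring of four atoms. Going round it, you meet C6, N1, C4 and C3. C6 carries a phenyl group and is doubly bonded to N1. N1 carries no substituent and stands between C6 and C4. C4 carries one hydrogen and a pyridyl group, joined through the ring carbon next to the pyridine nitrogen. C3 is a methylene group, bonded to both C4 and C6. Here is the reaction as drawn: `c1ccc([C:6]2=[N:1][C@@H:4](c3ccccn3)[CH2:3]2)cc1>>c1ccc([C:6](/[N:1]=[CH:4]/c2ccccn2)=[CH2:3])cc1`. As drawn, from left to right, this step is a four-electron ring opening of a 1-azetine.

What has to happen to the bonds? Read the two sides against each other. C3-C4 breaks, and the ring opens. C3-C6 rises to a double bond. N1-C4 rises to a double bond. C6-N1 drops to a single bond. The open chain runs C3, C6, N1, C4, with the phenyl group still on C6 and the pyridyl group still on C4. The drawings leave two things open: the height of the barrier and the place of the transition state on the path.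

You need the conventions for the numbers now. For everything that comes, the level is B3LYP-D3(BJ)/def2-SVP in the gas phase and the energies are given in electronic energy, unless something else is named; a barrier is counted from the minimum at the reactant end of the path. Likewise, charges are IAO charges and bond orders are Wiberg bond orders in the IAO basis.

Now let us walk along the path, with your eye on C3-C4. Where does the transition state lie? The transition state lies at 39% of the stretch of the path in which the bonds change. How far have the bond changes come there? Judged by how far the bond changes have come, the transition state is central. And how long is C3-C4 at that saddle point? 39% into the stretch of the path in which the bonds change, the electronic energy at B3LYP-D3(BJ)/def2-SVP in the gas phase stands at 28.5 kcal/mol above the minimum at the reactant end of the path; C3-C4 is 2.10 Å long (bond order 0.55).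

How high is the barrier? The calculation finds a barrier in electronic energy above the minimum at the reactant end of the path at B3LYP-D3(BJ)/def2-SVP in the gas phase that comes to 28.5 kcal/mol. Beside it stands a barrier in electronic energy above the minimum at the reactant end of the path at ωB97M-V/def2-TZVP//B3LYP-D3(BJ)/def2-SVP in the gas phase that comes to 32.7 kcal/mol.

Where along the stretch does C3-C4 reach half of its change? C3-C4 reaches half of its change at 41% of the stretch of the path in which the bonds change. The path has a single stage.

Stay with C3-C4 and move on along the path. 96% into the stretch of the path in which the bonds change, the electronic energy at B3LYP-D3(BJ)/def2-SVP in the gas phase stands at 10.1 kcal/mol above the minimum at the reactant end of the path; C3-C4 is 2.56 Å long (bond order 0.11). The point at 96% of that stretch is not the path's end: its energy stands 16.7 kcal/mol above the minimum at the product end of the path. Overall, the step has a reaction energy of -6.6 kcal/mol in electronic energy between the minima at the two ends of the path at B3LYP-D3(BJ)/def2-SVP in the gas phase.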